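`C[C:6]#[N+:5][O-:4].CC[C:7](C)=[S:3]>>CC[C@@:7]1(C)[O:4][N:5]=[C:6](C)[S:3]1`

As drawn, from left to right, this step is a 1,3-dipolar cycloaddition of a nitrile oxide to a thiocarbonyl group.

Two bonds form: C6-S3 and O4-C7. Each joins an atom of one molecule to an atom of the other.

What is lost on the way to the right side? No pair of atoms bonded on the left is parted on the right. The triple bond C6-N5 drops to a double bond, and the double bond S3-C7 drops to a single bond.

What are the two molecules on the left? The nitrile oxide `C[C:6]#[N+:5][O-:4]` is a chain C6, N5, O4, with a formal plus charge on N5 and a formal minus charge on O4. The thiocarbonyl compound `CC[C:7](C)=[S:3]` brings C7 and S3.

What sits at the reacting carbons? C6 carries a methyl group. C7 carries a methyl group and an ethyl group.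

What stands on the right? The product `CC[C@@:7]1(C)[O:4][N:5]=[C:6](C)[S:3]1` is one neutral molecule with a ring of five atoms: O4, N5, C6, S3 and C7. Its C7 is a stereocentre, drawn in one configuration.

The geometries, the harmonic frequencies and the energies all come from one level, B3LYP-D3(BJ)/def2-SVP in the gas phase; a reaction energy here is the product side's energy less the reactant side's, taken between the separate, relaxed molecules of the two sides; the class is one in which two molecules become one; free energies are for ideal gases at 298.15 K, each species at 1 atm. This step has an electronic reaction energy of -42.1 kcal/mol; in free energy it stands at -25.6 kcal/mol: a correction of +16.5 kcal/mol. By itself the entropy term is +14.7 kcal/mol: of two molecules' translation and rotation only one molecule's is left in the product; beside the entropy term stands +1.8 kcal/mol of zero-point energy and thermal enthalpy. Over 22,021 computed steps of every class in which two molecules become one (up to 28 non-hydrogen atoms), the median of the corrections is +18.1 kcal/mol and four in five fall between +16.1 kcal/mol and +19.7 kcal/mol; so a step of no known class is estimated by its electronic reaction energy plus 18.1 kcal/mol, with 2.0 kcal/mol as the margin. That count is mostly of cycloadditions, though, and a whole class of any kind can lie outside its margin, often at about 15 kcal/mol. +16.5 kcal/mol is the median correction of 71 counted steps of this one class; four in five of them lie from +15.3 kcal/mol to +18.0 kcal/mol; this step lies inside that range. For a further step of the class: add 16.5 kcal/mol to its electronic reaction energy to obtain the one in free energy; margin 1.5 kcal/mol, as far as that range reaches from the median; it is the correction's spread that the margin measures: how accurate the reaction energy is at this level is another matter. Here the rule by the count of molecules yields -24.0 kcal/mol and the calculation -25.6 kcal/mol: a gap of 1.6 kcal/mol, inside that rule's margin of 2.0 kcal/mol. With the class's median, -42.1 kcal/mol plus 16.5 kcal/mol, the estimate for this step, -25.6 kcal/mol, meets the computed value to the tenth; on this step the class's rule is the closer of the two.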